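Start with what is drawn. The isopropyl member is `Fc1ccc([C:4]#[N+:5][CH2-:9])cc1.CC(C)[C:1]#[CH:2]>>CC(C)[C:1]1=[CH:2][CH2:9][N:5]=[C:4]1c1ccc(F)cc1`, and the dimethoxyboryl member is `Fc1ccc([C:4]#[N+:5][CH2-:9])cc1.COB(OC)[C:1]#[CH:2]>>COB(OC)[C:1]1=[CH:2][CH2:9][N:5]=[C:4]1c1ccc(F)cc1`. Both share one partner, `[CH2-:9][N+:5]#[C:4]c1ccc(F)cc1`: its C4 carries a fluorophenyl group and is bonded to N5, and N5 carries the methylene end C9. The other partner is a terminal alkyne. C2 carries a hydrogen, and C1 carries the group that changes, isopropyl in `[CH:2]#[C:1]C(C)C` and dimethoxyboryl in `[CH:2]#[C:1]B(OC)OC`. Two bonds form, C4-C1 and C9-C2. The changed group sits on an atom that gains a bond, and C2 next to it gains one as well.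

From these structures the forecaster reasoned that C9 would feed its filled orbital into the empty orbital of the alkyne. It reasoned that the empty p orbital on boron would leave the alkyne poorer in electrons, and that the alkyne's empty orbital would lie lower and carry a large share at C2. The forecaster thought the isopropyl group would act as a mild donor and would push the barrier up. The forecaster expected the dimethoxyboryl member to have the lower barrier, and it guessed a size for the gap.

Energies are given in electronic energy at ωB97M-V/def2-TZVP//B3LYP-D3(BJ)/def2-SVP in the gas phase and a barrier is counted from the separated molecules, unless something else is named. The blind forecast that the dimethoxyboryl member would have the lower barrier holds: the barrier in electronic energy above the separated molecules at ωB97M-V/def2-TZVP//B3LYP-D3(BJ)/def2-SVP in the gas phase for the isopropyl member, 8.7 kcal/mol, is higher than that for the dimethoxyboryl member, 1.3 kcal/mol. Turning to the size of the gap, the blind forecast of 5.0 kcal/mol for the gap by which the dimethoxyboryl member would lie below the other, both barriers taken in electronic energy above the separated molecules at ωB97M-V/def2-TZVP//B3LYP-D3(BJ)/def2-SVP in the gas phase, came out 2.4 kcal/mol too small. In the calculation, the barrier in electronic energy above the separated molecules at ωB97M-V/def2-TZVP//B3LYP-D3(BJ)/def2-SVP in the gas phase of the dimethoxyboryl member lies 7.4 kcal/mol below that of the isopropyl member.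

Next come the transition states, bond by bond. By bond order is meant the Wiberg bond order in the IAO basis, by charge the IAO charge, at B3LYP-D3(BJ)/def2-SVP. The transition state is early in both members. The changed group stands on C1, and the bond that C1 gains is C4-C1. C4-C1 at the transition state of the dimethoxyboryl member, 2.65 Å, is longer than that bond at the transition state of the isopropyl member, 2.51 Å. At C2, the neighbouring carbon, C9-C2 at the transition state of the isopropyl member, 2.42 Å, is longer than that bond at the transition state of the dimethoxyboryl member, 2.25 Å.

Each member's two bonds can also be read on their own. C9-C2 and C4-C1 are about equally far along at the transition state of the isopropyl member. C9-C2 at the transition state of the dimethoxyboryl member, 2.25 Å, is shorter than C4-C1, 2.65 Å. At the end of the step, the reaction energy in electronic energy between the separate, relaxed molecules of the two sides at ωB97M-V/def2-TZVP//B3LYP-D3(BJ)/def2-SVP in the gas phase for the dimethoxyboryl member, -91.0 kcal/mol, is higher than that for the isopropyl member, -93.7 kcal/mol.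

Now the charges, starting at C4. The charge on C4 at the transition state of the dimethoxyboryl member, 0.04 e, is more positive than that at the transition state of the isopropyl member, 0.00 e. On the alkyne carbons, the charge on C1 at the transition state of the isopropyl member, -0.05 e, is more positive than that at the transition state of the dimethoxyboryl member, -0.15 e, and the charge on C2 at the transition state of the dimethoxyboryl member, -0.22 e, is more positive than that at the transition state of the isopropyl member, -0.27 e.

Does the charge on C2 go along with the barrier in this pair?

In this pair the lower barrier in electronic energy above the separated molecules at ωB97M-V/def2-TZVP//B3LYP-D3(BJ)/def2-SVP in the gas phase goes with the less negative charge on C2 at the transition state.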